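The forecaster could see the two drawn molecules, the list of bonds that change, and the kind of energy that was asked for; it could see no geometry of a saddle point and no computed value of any sort. The drawn reaction is `CC(=O)[C:2]#[N+:3][O-:9].COC(OC)[CH:4]=[CH2:5]>>COC(OC)[C@@H:4]1[O:9][N:3]=[C:2](C(C)=O)[CH2:5]1`. As for the names used below, partner A is `CC(=O)[C:2]#[N+:3][O-:9]`, which bears C2, N3 and O9, and partner B is `[CH2:5]=[CH:4]C(OC)OC`, which bears C4 and C5. In partner A an acetyl group stands on C2, and the chain C2, N3, O9 carries a formal positive charge on nitrogen and a formal negative charge on oxygen. In partner B the alkene carbon C4 bears the carbon with two methoxy groups, while C5 is a methylene end. Two new bonds are needed. C2-C5 forms, and O9-C4 forms, so a ring closes. The product `COC(OC)[C@H]1CC(C(C)=O)=NO1` contains a ring of five atoms.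

From these structures the forecaster reasoned that the acetyl group should make C2 a stronger electrophile toward the alkene. It reasoned that the barrier should therefore lie somewhat below that of a dipole without such a group. The forecaster thought that the carbon with the two methoxy groups would perturb the alkene only mildly. The dipole carbon was expected to be the more reactive terminus, and the methylene end was expected to be the easier one to approach. On the lengths, the forecaster concluded that both forming bonds should still be long at the saddle point, and that the carbon-oxygen contact should be the longer of the two. It expected a strongly exothermic reaction, and it inferred that the transition state would therefore be early.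

The calculation starts with the geometry. At the saddle point the reacting atoms form a ring of five atoms. The carbon-carbon contact comes out as a C2-C5 distance of 2.20 Å at the transition state, set against a C2-C5 distance of 1.50 Å at the product end of the path. On this contact, the blind forecast of 2.20 Å for C2-C5 at the transition state is exactly the calculated value and counts as a hit. The optimised structure has an O9-C4 distance of 2.56 Å, and the same pair of atoms reaches an O9-C4 distance of 1.47 Å at the product end of the path. The blind forecast of 2.40 Å for O9-C4 at the transition state is 0.16 Å shorter than the calculated value.

The next question is how far the electrons have moved at this geometry. A word on the quantities: the bond orders are of Wiberg's kind, in the IAO basis and the charges are IAO charges, at B3LYP-D3(BJ)/def2-SVP. For the two new bonds, the bond order of C2-C5 at the transition state, 0.26, is larger than that of O9-C4, 0.15. In terms of progress, C2-C5 has covered 26% of the way to its product bond order at the transition state, and O9-C4 has covered 17% of the way to its product bond order. The bonds already present in the two partners show a C2-N3 bond order of 2.06, a C5-C4 bond order of 1.71 and an N3-O9 bond order of 1.46. On average the two forming bonds stand at 21% of their change in bond order. Where the saddle point lies along the path: the blind forecast that the transition state would be early holds: the saddle point is early. Between the two molecules, partner A has taken up 0.06 e of charge at the transition state.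

What remains is the energy. The convention is this: unless something else is named, an energy here is an enthalpy at ωB97M-V/def2-TZVP on geometries from B3LYP-D3(BJ)/def2-SVP in the gas phase, and a barrier is counted from the separated molecules. The product side lies at a -54.5 kcal/mol reaction energy in enthalpy between the separate, relaxed molecules of the two sides at ωB97M-V/def2-TZVP//B3LYP-D3(BJ)/def2-SVP in the gas phase. A continuum changes the climb as follows: going from the gas phase to the SMD (solvation model based on density) continuum model of acetonitrile at B3LYP-D3(BJ)/def2-SVP, in electronic energy, raises the barrier, counted from the separated molecules, by 1.2 kcal/mol. For the height of the saddle point the calculation gives a barrier in enthalpy above the separated molecules at ωB97M-V/def2-TZVP//B3LYP-D3(BJ)/def2-SVP in the gas phase that comes to 8.5 kcal/mol. Concerning that height, the blind forecast of 10.0 kcal/mol for the barrier in enthalpy above the separated molecules at ωB97M-V/def2-TZVP//B3LYP-D3(BJ)/def2-SVP in the gas phase lies 1.5 kcal/mol over the calculated value and counts as a hit.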